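I start with what the forecaster could see: the two structures, the bonds that change, the level, the medium. It could see no number of the calculation. I stand in the same spot for a moment, so I read the drawing first.

The step as drawn is `COc1cc(C)[n:6][c:5]([N:7]=[N+:2]=[N-:3])c1>>COc1cc(C)[n:6]2[c:5](c1)[n:7][n:2][n:3]2`.

As drawn, from left to right, this step is an azide-tetrazole ring closure.

I go through the left side atom by atom. There is a six-membered ring with N6 in it. N6 has two ring neighbours: C5 and the carbon with the methyl group. The methoxy group stands on the ring carbon opposite N6. C5 carries a chain of three nitrogens: N7, then N2, then N3. N2 bears a formal positive charge and N3 a formal negative one. Now the right side. The chain has curled back and N3 is bonded to N6, so a ring closes. I count that drawn ring in the product: it is five-membered, and it is fused to the six-membered one. The formal charges are gone. One bond forms, N6-N3. No bond breaks as drawn.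

What would someone reason from this alone? From the structures, one would expect N6 to attack N3 through its lone pair. The forecaster reasoned that the azide would simply bend as its pi system reorganised. The forecaster thought the methoxy and methyl groups would push electron density into the ring. That donation should raise the nucleophilicity of N6 and ease the closure. The forecaster judged the electronic reorganisation to be small. It guessed a figure for the free-energy barrier from these thoughts. The forecaster pictured a transition state with a bent azide and a new bond that was still long. That distance should lie beyond a normal single bond and inside van der Waals contact. It guessed a value for N6-N3 there. The forecaster concluded that the transition state would be central, midway between open azide and closed ring.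

Now I turn to the calculation, and I take the path itself before anything else.

The path has a single stage.

The saddle point carries a single imaginary frequency of 257i cm-1.

Energies come next, and unless something else is named, barriers are counted from the minimum at the reactant end of the path and given in free energy (low modes after Grimme, 1 M), in the gas phase, at ωB97M-V/def2-TZVP//B3LYP-D3(BJ)/def2-SVP. For the whole step I have a reaction energy that comes to -3.5 kcal/mol in free energy (low modes after Grimme, 1 M) between the minima at the two ends of the path at ωB97M-V/def2-TZVP//B3LYP-D3(BJ)/def2-SVP in the gas phase.

I deal with the medium next, and then I can settle on the barrier. Going from the gas phase to a conductor-like polarizable continuum model of acetonitrile at B3LYP-D3(BJ)/def2-SVP, in electronic energy, lowers the barrier, counted from the reactant at its lowest located minimum, by 1.2 kcal/mol. Going from the gas phase to the SMD (solvation model based on density) continuum model of acetonitrile at B3LYP-D3(BJ)/def2-SVP, in electronic energy, lowers the barrier, counted from the reactant at its lowest located minimum, by 2.0 kcal/mol. Going from the gas phase to a conductor-like polarizable continuum model of toluene at B3LYP-D3(BJ)/def2-SVP, in electronic energy, moves the barrier, counted from the reactant at its lowest located minimum, by 0.6 kcal/mol: the two values count as about the same. Going from the gas phase to the SMD (solvation model based on density) continuum model of toluene at B3LYP-D3(BJ)/def2-SVP, in electronic energy, lowers the barrier, counted from the reactant at its lowest located minimum, by 1.3 kcal/mol.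

How high is the barrier itself? The barrier in free energy (low modes after Grimme, 1 M) above the minimum at the reactant end of the path in the gas phase, always with the saddle point and the minima on both sides as optimised at B3LYP-D3(BJ)/def2-SVP, comes to 19.5 kcal/mol at B3LYP-D3(BJ)/def2-SVP, 17.7 kcal/mol at B3LYP/6-31G(d), 21.7 kcal/mol at M06-2X/6-311+G(d,p), 20.4 kcal/mol at M06-2X/6-31G(d) and 19.3 kcal/mol at ωB97M-V/def2-TZVP. The blind forecast of 22.0 kcal/mol for the barrier in free energy (low modes after Grimme, 1 M) above the minimum at the reactant end of the path at ωB97M-V/def2-TZVP//B3LYP-D3(BJ)/def2-SVP in the gas phase lies 2.7 kcal/mol over the calculated value.

I move on to the new bond. The optimised structure has N6-N3 measuring 1.36 Å at the product end of the path. Set beside it stands N6-N3 measuring 2.01 Å at the transition state. The forecast of 2.10 Å for N6-N3 is 0.09 Å longer than the calculated value and counts as a hit.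

For the electrons I fix one convention: by bond order is meant the Wiberg bond order in the IAO basis, by charge the IAO charge, at B3LYP-D3(BJ)/def2-SVP. I take the two atoms of the new bond in turn. I note N6 with a charge of -0.35 e at the reactant end of the path and N6 with a charge of -0.22 e at the transition state. I also note N3 with a charge of -0.14 e at the reactant end of the path and N3 with a charge of -0.08 e at the transition state.

Then the bonds. The computed structure shows an N6-N3 bond order of 0.42, a C5-N7 bond order of 1.16 and an N2-N3 bond order of 2.10. N6-N3 has made 35% of its change in bond order.

Where on the path does the saddle point stand? The blind forecast that the transition state would be central does not hold: this is an early transition state.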